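In `C=[C:3]1[CH2:9][CH:4]1C(N)(N)N>>C=[CH:3]/[CH:9]=[CH:4]/C(N)(N)N` the groups at the reacting atoms are an exocyclic methylene on C3 and a carbon with three amino groups on C4. What changes in this step is this: a carbon-hydrogen bond forms, a carbon-carbon bond breaks, a carbon-hydrogen bond breaks and a carbon-carbon single bond becomes a double bond; the class of this step holds steps that start from one molecule, taken from two public data sets and computed anew, that share one pattern of such changes with it. Of a structure only the changing bonds, and which of them have an atom in common, decide on membership; 10 non-hydrogen atoms is the largest member's size.

What is the reactant? It is a methylenecyclopropane, with a three-membered ring of C3, C4 and C9. C3 is the ring carbon that carries the exocyclic double bond. C9 is a ring methylene, and H9 is one of its two hydrogens. C4 bears one hydrogen beside the carbon with the three amino groups.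

Where does H9 go? C9-H9 breaks and C3-H9 forms, which takes H9 from one ring atom to its neighbour. At the saddle point the reacting atoms form a ring of four atoms.

What becomes of the three-membered ring? C4-C3 breaks, and the ring opens. C4-C9 rises to a double bond.

What is the product? It is an open-chain conjugated diene. Its new double bond, drawn trans, joins C9, which now bears one hydrogen, to C4, and C3 bears the former H9 where its bond to C4 stood.

The geometries come from B3LYP-D3(BJ)/def2-SVP; the barriers, electronic energies in the gas phase, count from the minimum at the reactant end of the path. At B3LYP-D3(BJ)/def2-SVP this step's barrier is 76.3 kcal/mol, at ωB97M-V/def2-TZVP 78.9 kcal/mol: a move by +2.6 kcal/mol. In its class, 309 steps computed alike, the same change comes to +2.7 kcal/mol in the median and to between +0.1 kcal/mol and +5.4 kcal/mol in eight of ten: this step lies inside that span. For a next step computed alike expect the barrier at ωB97M-V/def2-TZVP within 2.7 kcal/mol of its barrier at B3LYP-D3(BJ)/def2-SVP plus the class's median: it held in eight of ten or more of these steps. This step's own barriers, 76.3 kcal/mol at B3LYP-D3(BJ)/def2-SVP and 78.9 kcal/mol at ωB97M-V/def2-TZVP, differ by 2.6 kcal/mol; with the median added the sum reads 79.0 kcal/mol and misses by 0.1 kcal/mol: within the allowance. This step belongs to the 309 steps counted.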